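What can be read off the drawing before any number is asked for? The reactant `C[C:7](=O)[C@@:3]1(C)[C:2](C)(C)[C@H:9]1C` is a three-membered ring of C2, C3 and C9. C3 bears a methyl group and the acetyl group, whose carbonyl carbon is C7. C2 bears two methyl groups. C9 bears one methyl group and one hydrogen. The product `C[C:7](=O)[C:2](C)(C)/[C:3](C)=[CH:9]\C` is an open chain in which the acetyl group sits on C2.

Which bonds have to change? C2-C7 forms. C3-C7 breaks. C2-C9 breaks, and with it the ring opens. C3-C9 rises to a double bond. The four reacting atoms C2, C3, C7 and C9 make up a ring of four at the saddle point.

What would one say with the structures alone? The forecaster reasoned that the two methyl groups would make C2 a willing acceptor for the migrating acetyl group. It reasoned that the carbonyl group could take up the electron left behind as C3-C7 weakens, so that loosening this bond should be cheap. The forecaster pictured the acetyl carbon bridging C2 and C3, and it thought the carbon would sit closer to the atom it is leaving. The breaking bond was expected to be further along than the forming one. For the height, the forecaster argued that two strong single bonds would have to weaken at once in a migration that should be awkward in a small ring, and it expected a high barrier.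

Where does the acetyl carbon stand at the saddle point? The calculation gives 1.56 Å for C2-C7 and 1.64 Å for C3-C7 and 2.20 Å for C2-C9 at the transition state. On the forming bond: the forecast of 2.15 Å for C2-C7 was 0.59 Å too long. On the breaking bond to the acetyl carbon: the forecast of 1.95 Å for C3-C7 was 0.31 Å too long.

A length alone does not tell how far a bond has changed, and a second measure has to be defined. In what comes next, by bond order is meant the Wiberg bond order in the IAO basis, by charge the IAO charge, at B3LYP-D3(BJ)/def2-SVP on the data set's geometries. On the acetyl shift: C2-C7 has made 89% of its change in bond order at the transition state, and C3-C7 has made 24% of its change in bond order. On these two bonds: the blind forecast that C3-C7 would be further along than C2-C7 at the transition state does not hold: at the transition state, C3-C7 is less advanced than C2-C7. What of the ring bond? For it the calculation finds that C2-C9 has made 60% of its change in bond order at the transition state. The bond that becomes the alkene shows a bond order of 1.40 for C3-C9. Does the saddle point look like either side? On the three bonds as a group: on average the three forming and breaking bonds stand at 58% of their change in bond order, and this is a central transition state.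

Does the acetyl shift put charge on the carbon that receives it? The calculation gives a charge of 0.13 e on C2 at the transition state and a charge of 0.30 e on C7.

Only now does the height come into question, and a convention is needed for it: barriers are counted from the reactant as the data set optimised it on its own; unless something else is named they are given in electronic energy, in the gas phase, at B3LYP-D3/TZVP. The saddle point and the energies, at B3LYP-D3/TZVP, come from the RGD1 data set, which assigned the saddle point to this reaction with a trained classifier and reports no path followed from it at a DFT level; ours, on the data set's geometries, are the bond orders and charges, at B3LYP-D3(BJ)/def2-SVP. The climb comes out as a barrier of 74.7 kcal/mol in electronic energy at B3LYP-D3/TZVP in the gas phase (above the reactant as the data set optimised it on its own). On that height: the blind forecast of 50.0 kcal/mol for the barrier in electronic energy at B3LYP-D3/TZVP in the gas phase (above the reactant as the data set optimised it on its own) was 24.7 kcal/mol too low. How do the two sides compare? The calculation gives a -5.9 kcal/mol reaction energy in electronic energy at B3LYP-D3/TZVP in the gas phase (between the molecules of the two sides, each as the data set optimised it on its own). For the way back it gives an 80.7 kcal/mol reverse barrier in electronic energy at B3LYP-D3/TZVP in the gas phase (above the product as the data set optimised it on its own).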